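Look at what each molecule carries before anything happens: `C/[N:9]=[N+:2](\C)[N-:8]c1cc(F)cc(F)c1.Cl[C:1]#[CH:3]>>C[N:9]1[N:2](C)[N:8](c2cc(F)cc(F)c2)[CH:3]=[C:1]1Cl`. On the left, N9 bears a methyl group, the central N2 bears a second methyl group and a formal positive charge, and N8 bears a formal negative charge and a difluorophenyl ring. In the other molecule, C1 bears the chlorine and C3 bears a hydrogen. Which bonds must change? On the right, N9-C1 is a new bond and N8-C3 is a new bond, so the carbon with the chlorine ends up on the nitrogen with the methyl group, and the carbon with the hydrogen on the nitrogen with the ring. N9-N2 drops to a single bond, and C1-C3 drops from a triple to a double bond. As drawn, from left to right, this step is a 1,3-dipolar cycloaddition of an azimine to an alkyne. At the saddle point the reacting atoms form a ring of five atoms.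

That saddle point and the minima on both sides were optimised at B3LYP-D3(BJ)/def2-SVP in the gas phase. Every other level you meet today is a single point on those geometries. So what is open? How high is the barrier at the geometry's own level? What does each other level give for this saddle point? And how far does each of them stand from the geometry's own level?

One convention before any number: energies are given in electronic energy at B3LYP-D3(BJ)/def2-SVP in the gas phase, unless something else is named, and a barrier is counted from the separated molecules. Now the height of the saddle point. The calculation gives an 11.5 kcal/mol barrier in electronic energy above the separated molecules at B3LYP-D3(BJ)/def2-SVP in the gas phase. Take the single points one name at a time. Next in line comes a 20.5 kcal/mol barrier in electronic energy above the separated molecules at B3LYP/def2-SVP//B3LYP-D3(BJ)/def2-SVP in the gas phase. With the basis set in the name swapped, you read a 19.3 kcal/mol barrier in electronic energy above the separated molecules at B3LYP/6-31G(d)//B3LYP-D3(BJ)/def2-SVP in the gas phase. Then comes a 10.4 kcal/mol barrier in electronic energy above the separated molecules at B3LYP-D3(BJ)/6-31G(d)//B3LYP-D3(BJ)/def2-SVP in the gas phase. The last single point shows a 12.5 kcal/mol barrier in electronic energy above the separated molecules at M06-2X/6-31G(d)//B3LYP-D3(BJ)/def2-SVP in the gas phase.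

What about the other end of the path, where the product stands? At the geometry's own level you have a -61.6 kcal/mol reaction energy in electronic energy between the separate, relaxed molecules of the two sides at B3LYP-D3(BJ)/def2-SVP in the gas phase. The list of names runs as before, and it opens with a -53.8 kcal/mol reaction energy in electronic energy between the separate, relaxed molecules of the two sides at B3LYP/def2-SVP//B3LYP-D3(BJ)/def2-SVP in the gas phase. Its next entry is a -54.0 kcal/mol reaction energy in electronic energy between the separate, relaxed molecules of the two sides at B3LYP/6-31G(d)//B3LYP-D3(BJ)/def2-SVP in the gas phase. Third stands a -61.8 kcal/mol reaction energy in electronic energy between the separate, relaxed molecules of the two sides at B3LYP-D3(BJ)/6-31G(d)//B3LYP-D3(BJ)/def2-SVP in the gas phase. The list closes with a -66.1 kcal/mol reaction energy in electronic energy between the separate, relaxed molecules of the two sides at M06-2X/6-31G(d)//B3LYP-D3(BJ)/def2-SVP in the gas phase.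

Back to the barrier, then, and to the last question: how far does each level stand from the geometry's own? Keep the same order of names in front of you. For the opening name, set against B3LYP-D3(BJ)/def2-SVP, B3LYP/def2-SVP//B3LYP-D3(BJ)/def2-SVP raises the barrier, counted from the separated molecules, by 9.0 kcal/mol, both in electronic energy in the gas phase. Now the second name: set against B3LYP-D3(BJ)/def2-SVP, B3LYP/6-31G(d)//B3LYP-D3(BJ)/def2-SVP raises the barrier, counted from the separated molecules, by 7.8 kcal/mol, both in electronic energy in the gas phase. What of the third? Set against B3LYP-D3(BJ)/def2-SVP, B3LYP-D3(BJ)/6-31G(d)//B3LYP-D3(BJ)/def2-SVP lowers the barrier, counted from the separated molecules, by 1.1 kcal/mol, both in electronic energy in the gas phase. And the last one? Set against B3LYP-D3(BJ)/def2-SVP, M06-2X/6-31G(d)//B3LYP-D3(BJ)/def2-SVP moves the barrier, counted from the separated molecules, by 1.0 kcal/mol, which counts as about the same, both in electronic energy in the gas phase. Outside that comparison, ωB97M-V/def2-TZVP, which benchmarks usually find more accurate, gives this step a barrier of 15.3 kcal/mol and a reaction energy of -63.0 kcal/mol on the same geometries.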